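`C[C@@H](C=O)[c:4]1[n:1][s:9][c:6](=O)[o:3]1`

I begin at C4. The methyl group and the aldehyde group sit on the carbon attached to C4. In the ring, C4 is bonded to N1 and O3. C6 stands between O3 and S9 and carries a carbonyl oxygen. The ring has five atoms. I write the step out: `C[C@@H](C=O)[c:4]1[n:1][s:9][c:6](=O)[o:3]1>>C[C@@H](C=O)[C:4]#[N+:1][S-:9].O=[C:6]=[O:3]`. As drawn, from left to right, this step is a loss of carbon dioxide from a 1,3,4-oxathiazol-2-one to a nitrile sulfide.

C4-O3 breaks. S9-C6 breaks. C4-N1 rises to a triple bond. C6-O3 rises to a double bond.

Now the blind forecast. The forecaster reasoned that carbon dioxide would be a very stable fragment to release. The forecaster thought the nitrile sulfide would be a fragile dipole of high energy. It reasoned that the ring's lost stabilisation and that dipole would largely cancel the gain. The forecaster concluded that the reaction would be uphill in electronic energy. The forecaster judged that the ring would need sustained heating to fall apart.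

How high is the climb? The level is ωB97M-V/def2-TZVP//B3LYP-D3(BJ)/def2-SVP in the gas phase and the energies are given in electronic energy, unless something else is named; a barrier is counted from the reactant at its lowest located minimum. The calculation gives a barrier in electronic energy above the reactant at its lowest located minimum at ωB97M-V/def2-TZVP//B3LYP-D3(BJ)/def2-SVP in the gas phase that comes to 40.2 kcal/mol. Concerning the climb, the blind forecast of 34.0 kcal/mol for the barrier in electronic energy above the reactant at its lowest located minimum at ωB97M-V/def2-TZVP//B3LYP-D3(BJ)/def2-SVP in the gas phase came out 6.2 kcal/mol too low.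

I go on to the other kinds of energy. With zero-point energy in place I have a barrier in electronic energy with zero-point energy above the reactant at its lowest located minimum at ωB97M-V/def2-TZVP//B3LYP-D3(BJ)/def2-SVP in the gas phase that comes to 38.1 kcal/mol. Enthalpy comes next, and I write down a barrier in enthalpy above the reactant at its lowest located minimum at ωB97M-V/def2-TZVP//B3LYP-D3(BJ)/def2-SVP in the gas phase that comes to 38.6 kcal/mol. For free energy I get a barrier in free energy (harmonic, 1 atm) above the reactant at its lowest located minimum at ωB97M-V/def2-TZVP//B3LYP-D3(BJ)/def2-SVP in the gas phase that comes to 37.4 kcal/mol. Going from electronic energy to free energy (harmonic, 1 atm) at B3LYP-D3(BJ)/def2-SVP in the gas phase lowers the barrier, counted from the reactant at its lowest located minimum, by 2.8 kcal/mol.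

Now the soft vibrations. The treatment of low modes after Grimme gives each vibration an entropy between that of a harmonic oscillator and that of a free rotor, the closer to the rotor the softer the vibration, and it leaves zero-point energy and enthalpy harmonic. With that treatment I note a barrier in free energy (low modes after Grimme, 1 atm) above the reactant at its lowest located minimum at ωB97M-V/def2-TZVP//B3LYP-D3(BJ)/def2-SVP in the gas phase that comes to 37.5 kcal/mol.

I change the standard state next. The harmonic treatment there brings me to a barrier in free energy (harmonic, 1 M) above the reactant at its lowest located minimum at ωB97M-V/def2-TZVP//B3LYP-D3(BJ)/def2-SVP in the gas phase that comes to 37.4 kcal/mol. The treatment after Grimme there leaves me with a barrier in free energy (low modes after Grimme, 1 M) above the reactant at its lowest located minimum at ωB97M-V/def2-TZVP//B3LYP-D3(BJ)/def2-SVP in the gas phase that comes to 37.5 kcal/mol.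

Where does the count start? A second zero is on hand, and from it I read a barrier in electronic energy above the minimum at the reactant end of the path at ωB97M-V/def2-TZVP//B3LYP-D3(BJ)/def2-SVP in the gas phase that comes to 40.2 kcal/mol.

Where does the step lead? I note an 18.3 kcal/mol reaction energy in electronic energy between the minima at the two ends of the path at ωB97M-V/def2-TZVP//B3LYP-D3(BJ)/def2-SVP in the gas phase. I also have a 10.0 kcal/mol reaction energy in electronic energy between the minima at the two ends of the path at B3LYP-D3(BJ)/def2-SVP in the gas phase. I find a 22.7 kcal/mol reaction energy in electronic energy between the separate, relaxed molecules of the two sides at ωB97M-V/def2-TZVP//B3LYP-D3(BJ)/def2-SVP in the gas phase. The blind forecast of 8.0 kcal/mol for the reaction energy in electronic energy between the separate, relaxed molecules of the two sides at ωB97M-V/def2-TZVP//B3LYP-D3(BJ)/def2-SVP in the gas phase came out 14.7 kcal/mol too low.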